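The ring of atoms in which the bonds change at the saddle point has five members, three nitrogens and two carbons, and the reaction as drawn shows where each of them starts and ends: `C/[N:7]=[N+:5](\C)[N-:8]C1CC1.FC[C:2]#[CH:9]>>C[N:7]1[N:5](C)[N:8](C2CC2)[CH:9]=[C:2]1CF`. As drawn, from left to right, this step is a 1,3-dipolar cycloaddition of an azimine to an alkyne. The azimine is `C/N=[N+](\C)[N-]C1CC1`, the alkyne is `C#CCF`, and the product is `CN1C(CF)=CN(C2CC2)N1C`.

The azimine supplies an open chain of three nitrogen atoms. N7 stands at one end of the chain and is joined to N5 by a double bond. N5, the middle atom, carries the formal positive charge and is joined to N8 by a single bond. N8, at the other end, carries the formal negative charge. Each nitrogen bears one carbon substituent: a methyl group on N7, a second methyl group on N5, and a cyclopropyl group on N8, whose three-membered ring stays intact in the product.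

The alkyne supplies the two carbons C2 and C9, joined by a triple bond. C9 is the terminal carbon and bears a hydrogen. C2 is the substituted carbon and bears a fluoromethyl group, so the fluorine stands on the methylene carbon next to the reacting atom.

Two bonds form, N7-C2 and N8-C9, and they join the two ends of the nitrogen chain to the two alkyne carbons. As drawn, the methyl-bearing end N7 goes to the carbon with the fluoromethyl group, and the cyclopropyl-bearing end N8 goes to the carbon with the hydrogen. No bond breaks as drawn. N7-N5 drops to a single bond, and C2-C9 drops to a double bond.

The product is a single neutral ring closed through N7, N5, N8, C9 and C2, and it carries no formal charges. All of its ring bonds between nitrogens are single, and its one double bond lies between the two carbons. Every substituent stays on the atom that bore it: the methyl groups on N7 and N5, the cyclopropyl group on N8, the fluoromethyl group on C2 and the hydrogen on C9.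

Counted from the complex of the two partners, the energies are electronic, at B3LYP-D3(BJ)/def2-SVP in the gas phase; how far a bond has come is measured by the share made of its change in Wiberg bond order from end to end of the path. 16.7 kcal/mol up to the saddle point, -43.4 kcal/mol from end to end of the path. At the saddle point N7-C2 measures 2.18 Å (bond order 0.33) and N8-C9 measures 2.09 Å (bond order 0.37). There the two forming bonds have come 33% of their way on the mean; in its class, 158 steps computed alike, the median is 30% and eight of ten lie between 28% and 32%: this step lies at the upper edge of that span. These steps split at their median reaction energy, -51.5 kcal/mol: the more downhill half has its saddle points at a median of 29%, the other half at 30%: in this class the two halves do not part clearly; this step is of the less downhill half. Its class beside two others computed alike, in the order of their median reaction energies; each gives that median and the median of how far the bonds have come at the saddle points: this step's own class, 158 steps: -51.5 kcal/mol, 30%; 142 steps of the kind a loss of carbon dioxide from a beta-lactone ([2+2] cycloreversion to an alkene): -14.7 kcal/mol, 59%; 45 steps of the kind a loss of dihydrogen from a cyclohexa-1,4-diene to an arene: -3.4 kcal/mol, 47%.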